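`CC(=O)OC[C:4]1=[CH:7][C@H:6](C)[S:2](=O)(=O)[CH2:3]1>>CC(=O)OC[C:4](/[CH:7]=[CH:6]/C)=[CH2:3].O=[S:2]=O`

`CC(C)O[C:4]1=[CH:7][C@H:6](C)[S:2](=O)(=O)[CH2:3]1>>CC(C)O[C:4](/[CH:7]=[CH:6]/C)=[CH2:3].O=[S:2]=O`

Each of the two reactions drawn here, read from left to right, is a cheletropic loss of sulfur dioxide from a 3-sulfolene to a diene.

The single change between the two structures stands on C4: the acetoxymethyl member carries an acetoxymethyl group there, attached through a methylene carbon, and the isopropoxy member carries an isopropoxy group, attached through an oxygen atom. Each reactant is a five-membered ring that holds one sulfur atom bearing two oxygen atoms. In this ring S2 is bonded to C3, a methylene carbon, and to C6, a stereocentre that bears a methyl group. C7 joins C6 to C4, and C4 is double-bonded to C7 and singly bonded to C3. In both reactions C6-S2 and C3-S2 break, and S2 leaves with its two oxygen atoms. C6-C7 rises to a double bond, C4-C3 rises to a double bond, and C7-C4 drops to a single bond. The changed group therefore sits next to C3, one of the two carbon atoms that lose their bond to S2, and on C4, which keeps all its neighbours. The products of each reaction are sulfur dioxide and an open-chain diene, in which C3 is a terminal methylene carbon and C6 bears the methyl group.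

Two barriers that lie 1.0 kcal/mol or less apart count as too close to call; all barriers here are electronic energies from one level, B3LYP-D3(BJ)/def2-SVP; both members' barriers are counted from the reactant at its lowest located minimum; the energies in both media rest on the geometries optimised in the gas phase.

The acetoxymethyl member comes to a barrier of 16.2 kcal/mol in the gas phase, the isopropoxy member to one of 17.5 kcal/mol: the two lie 1.3 kcal/mol apart, and the acetoxymethyl member has the lower barrier.

The acetoxymethyl member's barrier stands at 18.6 kcal/mol and the isopropoxy member's at 16.9 kcal/mol in a conductor-like polarizable continuum model of acetonitrile; between the two lies a gap of 1.7 kcal/mol, the isopropoxy member being the lower.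

With the change of medium the acetoxymethyl member's barrier moves by +2.4 kcal/mol and the isopropoxy member's by -0.6 kcal/mol; taken as the isopropoxy member's barrier less the acetoxymethyl member's, the gap is +1.3 kcal/mol in the gas phase and -1.7 kcal/mol in the conductor-like model of acetonitrile, a move of 3.0 kcal/mol.

Over 397 counted pairs, made of 293 reactions of this class, the median size of a barrier's move is 0.9 kcal/mol, that of a gap's move 0.7 kcal/mol; 1.5 kcal/mol or less is the move of eight gaps in ten; among the 225 pairs with a called gap in the gas phase the order is the same in the conductor-like model of acetonitrile for 173, the other way round for 1 and too close to call for 51; the count takes in this pair too.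

When a further pair of the class is taken up, the gap in the conductor-like model of acetonitrile is usually found within 1.5 kcal/mol of the gap in the gas phase; the barriers themselves move somewhat further: 0.9 kcal/mol in the median against 0.7 kcal/mol, less than twice as far; these numbers are on the change of medium alone, not on how true the continuum model is.

This pair's own move of the gap, 3.0 kcal/mol, lies beyond the 1.5 kcal/mol that covers eight cases of ten; the acetoxymethyl member has the lower barrier in the gas phase and the isopropoxy member in the conductor-like model of acetonitrile: the order turns.

How often such an estimate holds was counted on some computed cases of the class; for further cases it may hold less often.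

B3LYP-D3(BJ)/def2-SVP puts the gas-phase barriers too low: on the same geometries ωB97M-V/def2-TZVP gives 30.7 kcal/mol for the acetoxymethyl member and 31.2 kcal/mol for the isopropoxy member.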